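Start with what you can read off the drawing, `FC(F)[CH2:6][OH:1].C[C:5](C)=[N:3]c1cccc(Cl)c1>>FC(F)[CH:6]=[O:1].C[CH:5](C)[NH:3]c1cccc(Cl)c1`. C6 carries a difluoromethyl group, the hydroxyl oxygen O1 and H6. C5 carries two methyl groups and a double bond to N3, and N3 carries a chlorine-bearing aryl ring. What has to change? H6-C6 breaks and H6-C5 forms, O1-H1 breaks and H1-N3 forms. C6-O1 rises to a double bond and C5-N3 drops to a single bond. The step drawn here, read from left to right, is an uncatalysed transfer of two hydrogens from an alcohol to an imine.

How high should the climb be? The forecaster reasoned that the difluoromethyl group would pull electron density from C6 and leave a poor hydride donor. It thought that the two methyl groups and the nitrogen lone pair would make C5 an electron-rich acceptor, but it was mistaken about the nitrogen, which pulls electron density from C5 and holds its lone pair orthogonal to the C5-N3 π bond. It reasoned that the aryl ring would delocalize that lone pair and that the chlorine would lower the basicity of N3 further. The forecaster judged that a compact cyclic transition state would demand heavy distortion of both partners. The forecaster concluded that an uncatalysed transfer of this kind would sit high.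

And the energy balance? The forecaster reasoned that making the aldehyde from the alcohol would be uphill. It argued that the difluoromethyl group next to the new carbonyl would add to that cost. It expected the change from imine to amine to be downhill and to roughly offset this. The forecaster concluded that the fluorinated aldehyde would tip the balance slightly uphill.

Now you need a convention: energies are given in electronic energy at ωB97M-V/def2-TZVP//B3LYP-D3(BJ)/def2-SVP in the gas phase and a barrier is counted from the separated molecules, unless something else is named. For this saddle point the calculation gives a 28.9 kcal/mol barrier at ωB97M-V/def2-TZVP//B3LYP-D3(BJ)/def2-SVP in the gas phase, in electronic energy, above the separated molecules. The blind forecast of 36.0 kcal/mol for the barrier in electronic energy above the separated molecules at ωB97M-V/def2-TZVP//B3LYP-D3(BJ)/def2-SVP in the gas phase was 7.1 kcal/mol too high.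

What do other levels say on the same structures? On the geometries optimised at B3LYP-D3(BJ)/def2-SVP, the saddle point's and those of the minima on both sides, the barrier in electronic energy above the separated molecules in the gas phase comes to 16.4 kcal/mol at B3LYP-D3(BJ)/def2-SVP, 26.9 kcal/mol at B3LYP/6-31G(d), 18.4 kcal/mol at B3LYP-D3(BJ)/6-31G(d), 25.4 kcal/mol at M06-2X/6-31G(d) and 28.9 kcal/mol at ωB97M-V/def2-TZVP. Now set three of these beside the level of the geometries. In the first case, set against B3LYP-D3(BJ)/def2-SVP, B3LYP/6-31G(d)//B3LYP-D3(BJ)/def2-SVP raises the barrier, counted from the separated molecules, by 10.5 kcal/mol; both barriers are in electronic energy in the gas phase. In the second case, set against B3LYP-D3(BJ)/def2-SVP, B3LYP-D3(BJ)/6-31G(d)//B3LYP-D3(BJ)/def2-SVP raises the barrier, counted from the separated molecules, by 2.0 kcal/mol; both barriers are in electronic energy in the gas phase. In the third case, set against B3LYP-D3(BJ)/def2-SVP, M06-2X/6-31G(d)//B3LYP-D3(BJ)/def2-SVP raises the barrier, counted from the separated molecules, by 9.0 kcal/mol; both barriers are in electronic energy in the gas phase.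

Where does the step lead? The path ends with a reaction energy of 13.4 kcal/mol at ωB97M-V/def2-TZVP//B3LYP-D3(BJ)/def2-SVP in the gas phase, in electronic energy, between the minima at the two ends of the path. The step also shows a reaction energy of 13.5 kcal/mol at B3LYP-D3(BJ)/def2-SVP in the gas phase, in electronic energy, between the minima at the two ends of the path. The step has a reaction energy of 3.2 kcal/mol at ωB97M-V/def2-TZVP//B3LYP-D3(BJ)/def2-SVP in the gas phase, in electronic energy, between the separate, relaxed molecules of the two sides. The blind forecast of 4.0 kcal/mol for the reaction energy in electronic energy between the separate, relaxed molecules of the two sides at ωB97M-V/def2-TZVP//B3LYP-D3(BJ)/def2-SVP in the gas phase was 0.8 kcal/mol too high, which counts as a hit.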